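The forecaster had the drawn structures, the bonds that change, the level, the medium and the question. It had nothing from the calculation: no energy, no distance, no bond order. What, then, can be read from the drawing alone? The step is `C[C:5](C)=[S+:2][O-:9].CCC[C:4]#[C:1]C>>CCC[C:4]1=[C:1](C)[C:5](C)(C)[S:2][O:9]1`.

The step drawn here, read from left to right, is a 1,3-dipolar cycloaddition of a sulfine (a thiocarbonyl oxide) to an alkyne.

Partner A is `C[C:5](C)=[S+:2][O-:9]`, which bears S2, C5 and O9, and partner B is `C[C:1]#[C:4]CCC`, which bears C1 and C4.

In partner A, C5 carries two methyl groups and is double-bonded to S2, and S2 carries O9, with a formal positive charge on sulfur and a formal negative charge on oxygen. In partner B, C1 bears a methyl group and C4 a propyl group, with a triple bond between them. In the product C5 is bonded to C1 and O9 to C4, so a five-membered ring closes through C1, C4, O9, S2 and C5. Two bonds form, C5-C1 and O9-C4. C5-S2 drops to a single bond, and C1-C4 is drawn as a double bond in the ring.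

Four questions stand open here: the height of the climb, the length of each forming bond at the transition state, and the place of that transition state along the path. The forecaster reasoned that both new bonds would form in a single transition state. The forecaster reasoned that the two methyl groups would make C5 the more nucleophilic end of the dipole, probably a mistake, since in a sulfine that end is usually the oxygen. It reasoned that O9 would be the harder end. It expected the contact between C5 and the alkyne to dominate, and it expected C5-C1 to stand shorter than O9-C4 at the transition state. The forecaster argued that the groups on C5 and on the alkyne carbons would push both distances out. It judged that they would keep the transition state central along the path. The forecaster thought that the alkyne would be a poorer dipolarophile than an activated alkene, and it thought that partner A would lose its conjugation. The forecaster concluded that these two features would set the height of the barrier.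

Before any length can mean anything, what kind of path is this? Along the path the bonds change in one stage, and the saddle point has a single imaginary frequency of 419i cm-1.

How long are the forming bonds at that point? The optimised structure has a C5-C1 distance of 2.26 Å at the transition state. The forecast of 2.20 Å for C5-C1 was 0.06 Å too short, which counts as a hit. The second new bond stands at an O9-C4 distance of 2.15 Å. The forecast of 2.38 Å for O9-C4 was 0.23 Å too long. The guess that C5-C1 would stand shorter than O9-C4 does not hold. For scale, the ring closes with a C5-C1 distance of 1.53 Å at the product end of the path and an O9-C4 distance of 1.37 Å.

A distance says nothing by itself about bonding, so what do the electrons show? Here charges are IAO charges and bond orders are Wiberg bond orders in the IAO basis, at B3LYP-D3(BJ)/def2-SVP. The saddle point carries a bond order of 0.33 for C5-C1 at the transition state and a bond order of 0.29 for O9-C4. Measured against the whole path, C5-C1 has made 34% of its change in bond order, and O9-C4 has made 28% of its change in bond order. On average the two forming bonds stand at 31% of their change in bond order. The blind forecast that the transition state would be central does not hold: this is an early transition state.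

How evenly do the two forming bonds move? The calculation assigns a synchronicity of 0.90 at the transition state. In the motion across the saddle point, of the stretching of the two forming bonds in the imaginary mode, C5-C1 makes up 61%.

And the bonds that give up order? The same structure has a bond order of 1.29 for C5-S2 at the transition state, a bond order of 2.40 for C1-C4 and a bond order of 1.13 for S2-O9.

Which way has charge moved by this point? Among the frontier orbitals, the gap from the HOMO of partner B to the LUMO of partner A at B3LYP-D3(BJ)/def2-SVP, 5.0 eV, is smaller than the gap from the HOMO of partner A to the LUMO of partner B at B3LYP-D3(BJ)/def2-SVP, 7.6 eV. In the computed charges, partner B has given up 0.06 e of charge at the transition state, and partner A has taken up 0.06 e of charge at the transition state. Atom by atom, side by side stand a charge of -0.06 e on C4 at the reactant end of the path and a charge of 0.04 e on C4 at the transition state. The oxygen end offers a charge of -0.81 e on O9 at the reactant end of the path and a charge of -0.72 e on O9 at the transition state.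

That leaves the energy, the question asked at the start and the one that needs its terms fixed with care. Here barriers are counted from the complex of the two partners; unless something else is named they are given in enthalpy, in the gas phase, at ωB97M-V/def2-TZVP//B3LYP-D3(BJ)/def2-SVP. The step as a whole comes with a -39.7 kcal/mol reaction energy in enthalpy between the minima at the two ends of the path at ωB97M-V/def2-TZVP//B3LYP-D3(BJ)/def2-SVP in the gas phase. The climb that has to be paid for is a 29.6 kcal/mol barrier in enthalpy above the complex of the two partners at ωB97M-V/def2-TZVP//B3LYP-D3(BJ)/def2-SVP in the gas phase. The blind forecast of 20.0 kcal/mol for the barrier in enthalpy above the complex of the two partners at ωB97M-V/def2-TZVP//B3LYP-D3(BJ)/def2-SVP in the gas phase was 9.6 kcal/mol too low.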